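I start with the bonds in `C/[CH:8]=[N+:5](/C)[O-:6].CC[N:9]=[C:4]=[S:1]>>CC/[N:9]=[C:4]1/[O:6][N:5](C)[C@H:8](C)[S:1]1`. C8-S1 forms and O6-C4 forms. C8-N5 drops to a single bond, and S1-C4 drops to a single bond. In the first reactant, C8 carries a methyl group and a hydrogen, N5 carries a methyl group and the formal positive charge, and O6 carries the formal negative charge. In the second reactant, C4 stands between N9 and S1, and N9 carries the ethyl group. The product as drawn holds a ring of five atoms. The nitrogen with the ethyl group stands outside that ring. The product carries no formal charges.

As drawn, from left to right, this step is a 1,3-dipolar cycloaddition of a nitrone to an isothiocyanate. This way round at the carbon-sulfur double bond is one of several ways in which these two partners could add: at either double bond of the isothiocyanate group, and either way round at each; calculation alone does not settle which way such partners take in an experiment.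

I take this one saddle point and ask what its barrier is. How high is it? Counted from where? In which kind of energy, at which level, in which medium? I need a convention before I can answer. I fix it now: unless the sentence names something else, read every energy as electronic energy at ωB97M-V/def2-TZVP on geometries from B3LYP-D3(BJ)/def2-SVP in the gas phase and every barrier as measured from the separated molecules. On that footing the calculation finds a barrier of 8.9 kcal/mol above the separated molecules, in electronic energy at ωB97M-V/def2-TZVP//B3LYP-D3(BJ)/def2-SVP in the gas phase. That is my starting number.

Now I walk through the kinds of energy. Zero-point energy comes first, and the saddle point carries a barrier of 10.1 kcal/mol above the separated molecules, in electronic energy with zero-point energy at ωB97M-V/def2-TZVP//B3LYP-D3(BJ)/def2-SVP in the gas phase. Enthalpy is my next stop, with a barrier of 9.4 kcal/mol above the separated molecules, in enthalpy at ωB97M-V/def2-TZVP//B3LYP-D3(BJ)/def2-SVP in the gas phase. Free energy comes next, and I write down a barrier of 23.4 kcal/mol above the separated molecules, in free energy (harmonic, 1 atm) at ωB97M-V/def2-TZVP//B3LYP-D3(BJ)/def2-SVP in the gas phase. I commit to the low modes now. The treatment of low modes after Grimme gives each vibration an entropy between that of a harmonic oscillator and that of a free rotor, closer to the rotor the softer the vibration, and it keeps zero-point energy and enthalpy harmonic. That treatment leaves a barrier of 23.6 kcal/mol above the separated molecules, in free energy (low modes after Grimme, 1 atm) at ωB97M-V/def2-TZVP//B3LYP-D3(BJ)/def2-SVP in the gas phase. The standard state is the last item in this series. Harmonic, the free energy comes out as a barrier of 21.5 kcal/mol above the separated molecules, in free energy (harmonic, 1 M) at ωB97M-V/def2-TZVP//B3LYP-D3(BJ)/def2-SVP in the gas phase. With low modes after Grimme, I have a barrier of 21.7 kcal/mol above the separated molecules, in free energy (low modes after Grimme, 1 M) at ωB97M-V/def2-TZVP//B3LYP-D3(BJ)/def2-SVP in the gas phase.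

Next I hold the geometries still and vary only the level. Keeping the structures of the saddle point and of the minima on both sides as B3LYP-D3(BJ)/def2-SVP gave them, the barrier in electronic energy above the separated molecules in the gas phase is 8.5 kcal/mol at B3LYP-D3(BJ)/def2-SVP, 15.0 kcal/mol at B3LYP/6-31G(d), 8.7 kcal/mol at M06-2X/6-311+G(d,p), 10.4 kcal/mol at PBE0-D3(BJ)/def2-TZVP and 8.9 kcal/mol at ωB97M-V/def2-TZVP. I compare each with the level that made the geometries. For the first pair, from B3LYP-D3(BJ)/def2-SVP to B3LYP/6-31G(d)//B3LYP-D3(BJ)/def2-SVP the barrier, counted from the separated molecules, rises by 6.5 kcal/mol; both barriers are in electronic energy in the gas phase. For the second pair, from B3LYP-D3(BJ)/def2-SVP to M06-2X/6-311+G(d,p)//B3LYP-D3(BJ)/def2-SVP the barrier, counted from the separated molecules, moves by 0.2 kcal/mol: the two values count as about the same; both barriers are in electronic energy in the gas phase. For the third pair, from B3LYP-D3(BJ)/def2-SVP to PBE0-D3(BJ)/def2-TZVP//B3LYP-D3(BJ)/def2-SVP the barrier, counted from the separated molecules, rises by 1.9 kcal/mol; both barriers are in electronic energy in the gas phase.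

The medium is the last thing I vary, and I take the models one at a time. In the first case, the barrier, counted from the separated molecules, moves by 0.5 kcal/mol on the way from the gas phase into a conductor-like polarizable continuum model of toluene, at B3LYP-D3(BJ)/def2-SVP, in electronic energy: the two values count as about the same. In the second, the barrier, counted from the separated molecules, moves by 0.2 kcal/mol on the way from the gas phase into the SMD (solvation model based on density) continuum model of toluene, at B3LYP-D3(BJ)/def2-SVP, in electronic energy: the two values count as about the same. Then I turn to the other solvent: the barrier, counted from the separated molecules, moves by 1.0 kcal/mol on the way from the gas phase into a conductor-like polarizable continuum model of acetonitrile, at B3LYP-D3(BJ)/def2-SVP, in electronic energy: the two values count as about the same. With its second model, the barrier, counted from the separated molecules, falls by 1.7 kcal/mol on the way from the gas phase into the SMD (solvation model based on density) continuum model of acetonitrile, at B3LYP-D3(BJ)/def2-SVP, in electronic energy.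

Where does the step lead? The path shows a -2.5 kcal/mol reaction energy between the minima at the two ends of the path, in electronic energy at B3LYP-D3(BJ)/def2-SVP in the gas phase. It closes on a -10.3 kcal/mol reaction energy between the minima at the two ends of the path, in electronic energy at ωB97M-V/def2-TZVP//B3LYP-D3(BJ)/def2-SVP in the gas phase.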